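Study notes on one displacement step. The forecaster saw the two structures and the bonds that change, and it saw no number from the calculation. The reaction as drawn: `C[N:2](C)Cc1cc2c(S(=O)(=O)N=C(N2)C)cc1.[Cl:3][CH2:4]C(NC)=O>>O=S1(=O)N=C(C)Nc2cc(ccc21)C[N+:2](C)([CH2:4]C(=O)NC)C.[Cl-:3]`. As drawn, the step is a displacement of halide from an alkyl halide by a tertiary amine. N2 is the dimethylamino nitrogen of the substrate, bonded to two methyl groups and a benzylic carbon. C4 is the methylene carbon between the amide carbonyl and Cl3. N2-C4 forms and C4-Cl3 breaks. In the products N2 carries a formal positive charge and Cl3 stands as chloride.

The forecaster reasoned that two neutral partners become a separated charge pair, and that only the molecules themselves could stabilize that charge. The forecaster thought the amide carbonyl next to C4 would favor backside displacement, and it thought the amide hydrogen could turn toward the departing chloride. The forecaster thought N2 should be a fairly good nucleophile, and it thought the mildly electron-poor ring on the benzylic arm would weaken N2 slightly. The strongly polar sulfonyl ring might also interact favorably with the growing dipole. Against this, the forecaster expected the partners to be bound through the amide and the ring's acidic hydrogen or sulfonyl oxygens, and it reasoned that giving up some of that binding would raise the barrier. The forecaster concluded that these effects would balance at one value for the barrier. At the saddle point, C4-Cl3 should be stretched well past its normal length, and N2-C4 should be clearly longer than the final bond. The forecaster reasoned that the need to develop charge would keep the transition state fairly late, and that the carbonyl would tighten it slightly.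

Structures and energies were obtained with OrbMol v2, which is a neural network potential. Energies are gas-phase electronic energy, counted from the complex of both partners, unless noted. For this displacement the computation returns a barrier of 40.0 kcal/mol. The blind guess of 23.0 kcal/mol for the barrier lies 17.0 kcal/mol under the calculated value. The barrier rests on one starting conformer.

Around C4 the saddle point has an angle N2-C4-Cl3 of 171° at the transition state. GFN2-xTB yielded the Wiberg bond orders and the charges. The same picture carries an N2-C4 bond order of 0.40 in the transition state beside a C4-Cl3 bond order of 0.45. The substrate has given up charge at the saddle point, and the chloroacetamide has taken up charge at the saddle point.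

Now the geometry of the breaking bond. The reactant picture has C4-Cl3 measuring 1.79 Å in the path's first minimum, and the saddle point has a C4-Cl3 distance of 2.37 Å in the transition state. The guess of 2.35 Å for C4-Cl3 is 0.02 Å shorter than the calculated value. For the forming bond, the product picture has an N2-C4 length of 1.51 Å at the product end of the path, and the saddle point has N2-C4 measuring 1.99 Å in the transition structure. The forecast of 2.03 Å for N2-C4 is 0.04 Å longer than the calculated value. The potential imitates ωB97M-V with def2-TZVPD.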